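Here is today's step, so copy it down before we say a word about it: `COc1cccc([C:8]#[N+:1][S-:3])c1.C[C:2]#[C:7]Br>>COc1cccc(-[c:8]2[n:1][s:3][c:2](C)[c:7]2Br)c1`.

On seeing these structures, the forecaster thought of a high-energy dipole with a loosely held sulfur end. The step drawn here, read from left to right, is a 1,3-dipolar cycloaddition of a nitrile sulfide to an alkyne. Partner A is `COc1cccc([C:8]#[N+:1][S-:3])c1`, which bears N1, S3 and C8, and partner B is `C[C:2]#[C:7]Br`, which bears C2 and C7.

Read the drawing with me. In partner A, C8 carries the methoxyphenyl ring, N1 stands in the middle with a formal plus charge, and S3 sits at the far end with a formal minus charge. Partner B is a short chain with a triple bond between C2 and C7, a methyl group on C2 and bromine on C7. What has to happen? The new bonds are C8-C7 and S3-C2. On the right-hand side you see a five-membered ring, with the methyl group and the bromine on neighbouring ring carbons.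

Now put the computer away. What would you say from that drawing alone? The forecaster reasoned that such a dipole should react readily and that the barrier should be low. It thought that the methoxyphenyl group would raise the barrier a little through conjugation. It concluded that the climb from the complex of the two partners would still stay low.

What about the two new bonds? The forecaster reasoned that C8-C7 would come in closer, as a bond between two carbon atoms. It reasoned that the large, diffuse sulfur would end in a long bond anyway, so S3-C2 should stay well stretched at the transition state.

And the look of that transition state? The forecaster argued that a high-energy dipole and a strongly exothermic ring closure should give a structure close to the reactants. It expected both forming bonds to be still long, the partners only slightly bent, and the transition state early.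

Now open the calculation. The saddle point is a true one, with a single imaginary frequency of 354i cm-1, and the path runs in one stage.

How high is the pass? You need the yardstick for that: barriers are counted from the complex of the two partners; unless something else is named they are given in electronic energy, in the gas phase, at ωB97M-V/def2-TZVP//B3LYP-D3(BJ)/def2-SVP. We begin with a breakdown of the climb into its parts. The 11.8 kcal/mol of electronic energy to distort partner A, the 13.5 kcal/mol of electronic energy to distort partner B and the electronic interaction energy of -16.3 kcal/mol between them add up to the barrier of 9.0 kcal/mol in electronic energy above the separated molecules at B3LYP-D3(BJ)/def2-SVP in the gas phase. Which partner pays more for bending into shape? The electronic distortion energy of partner B at B3LYP-D3(BJ)/def2-SVP in the gas phase, 13.5 kcal/mol, is larger than that of partner A, 11.8 kcal/mol.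

Now for the figure that all of this has been heading to. The climb comes to a 19.7 kcal/mol barrier in electronic energy above the complex of the two partners at ωB97M-V/def2-TZVP//B3LYP-D3(BJ)/def2-SVP in the gas phase. The blind forecast of 11.0 kcal/mol for the barrier in electronic energy above the complex of the two partners at ωB97M-V/def2-TZVP//B3LYP-D3(BJ)/def2-SVP in the gas phase lies 8.7 kcal/mol under the calculated value.

What waits on the far side of the pass? The path closes with a -81.6 kcal/mol reaction energy in electronic energy between the minima at the two ends of the path at ωB97M-V/def2-TZVP//B3LYP-D3(BJ)/def2-SVP in the gas phase.

Let us go back to the saddle point and take a ruler to it. The carbon-carbon contact shows a C8-C7 distance of 2.39 Å at the transition state. The forecast of 2.20 Å for C8-C7 is 0.19 Å shorter than the calculated value.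

Next, the contact to sulfur, with an S3-C2 distance of 2.70 Å. The forecast of 2.55 Å for S3-C2 is 0.15 Å shorter than the calculated value and counts as a hit.

For scale, the finished ring has a C8-C7 distance of 1.45 Å at the product end of the path and an S3-C2 distance of 1.73 Å.

Two more tools come in here, and you should know what they are. By bond order is meant the Wiberg bond order in the IAO basis, by charge the IAO charge, at B3LYP-D3(BJ)/def2-SVP.

Which way does charge go? Sulfur shows -0.11 e on S3 at the reactant end of the path and 0.03 e on S3 at the transition state. Across the two molecules, partner A has given up 0.09 e of charge at the transition state, and partner B has taken up 0.09 e of charge at the transition state. What do the frontier orbitals show? The gap from the HOMO of partner B to the LUMO of partner A at B3LYP-D3(BJ)/def2-SVP, 5.0 eV, is smaller than the gap from the HOMO of partner A to the LUMO of partner B at B3LYP-D3(BJ)/def2-SVP, 6.0 eV.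

Finally, how far have the bonds come? The transition state carries C8-C7 with a bond order of 0.20 at the transition state and S3-C2 with a bond order of 0.22. The triple bonds of the drawing stand at C8-N1 with a bond order of 2.20 and C7-C2 with a bond order of 2.53. Turn those forming-bond orders into progress: C8-C7 has covered 17% of the way to its product bond order, and S3-C2 has covered 19% of the way to its product bond order. The pair shows a synchronicity of 0.93 at the transition state, and S3-C2 and C8-C7 are about equally far along at the transition state. On average the two forming bonds stand at 18% of their change in bond order at the transition state. The blind forecast that the transition state would be early holds: this is an early transition state.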